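`[cH:1]1[cH:11][n:9][n:7][cH:5][n:10]1.C[C:8](CO)=[CH2:3]>>C[C@@:8]1(CO)[C@@H:5]2[N:7]=[N:9][C@@H:11]([CH:1]=[N:10]2)[CH2:3]1`

`[cH:1]1[cH:11][n:9][n:7][cH:5][n:10]1.CC(=O)[C:8](C)=[CH2:3]>>CC(=O)[C@:8]1(C)[C@@H:5]2[N:7]=[N:9][C@@H:11]([CH:1]=[N:10]2)[CH2:3]1`

Taken from left to right as drawn, each of the two reactions is a Diels-Alder reaction of an azine with an alkene or allene.

The hydroxymethyl member and the acetyl member share one left-hand partner, a six-membered ring that runs C1, C11, N9, N7, C5, N10 and back to C1, with three nitrogen atoms among its six. The other left-hand partner is, in each case, an alkene whose methylene end is C3 and whose other end, C8, carries a methyl group. The right-hand side of each reaction is one bicyclic molecule: C5 and C11 are its bridgeheads, joined by three bridges of two atoms each, namely N7 and N9, N10 and C1, C8 and C3. Two bonds form, C11-C3 and C5-C8. No connection between two atoms is gone. C3-C8, C11-N9, N7-C5, C1-C11 and C5-N10 each drop to a single bond, and N9-N7 and C1-N10 each rise to a double bond. The one group changed is the second substituent on C8: a hydroxymethyl group in the hydroxymethyl member, an acetyl group in the acetyl member. On both sides it sits directly on C8, an atom whose bonds change, and on the right-hand side C8 is bonded to C5 and C3. The carbon of the group bonded to C8 carries the oxygen: a hydroxyl oxygen in the hydroxymethyl member, a carbonyl oxygen in the acetyl member.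

Which member has the lower, that is the more negative, reaction energy is said only for differences above 1.0 kcal/mol; the same structures, those optimised at B3LYP-D3(BJ)/def2-SVP, are used at both levels; what is compared throughout is the electronic reaction energy in the gas phase; either member's reaction energy is a difference between the separate, relaxed molecules of the two sides: right-hand side less left-hand side.

At B3LYP-D3(BJ)/def2-SVP the hydroxymethyl member shows a reaction energy of -17.3 kcal/mol, the acetyl member one of -12.2 kcal/mol; the difference comes to 5.1 kcal/mol, and the lower value belongs to the hydroxymethyl member.

Taken at ωB97M-V/def2-TZVP, the reaction energy is -19.6 kcal/mol in the hydroxymethyl member's case and -16.3 kcal/mol in the acetyl member's: the hydroxymethyl member is lower in reaction energy by 3.3 kcal/mol.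

Subtracting the hydroxymethyl member's reaction energy from the acetyl member's gives the energy of a formal exchange: the acetyl member's reaction forwards, the hydroxymethyl member's backwards.

Putting ωB97M-V/def2-TZVP in place of B3LYP-D3(BJ)/def2-SVP shifts the hydroxymethyl member's reaction energy by -2.3 kcal/mol and the acetyl member's by -4.1 kcal/mol; that takes the difference from +5.1 kcal/mol to +3.3 kcal/mol: a change of 1.8 kcal/mol.

In this class, where 319 pairs of 277 reactions are counted, one reaction energy shifts by 3.7 kcal/mol and a pair's difference by 0.6 kcal/mol (median sizes); in eight pairs out of ten the difference changes by 1.2 kcal/mol at most; a lower member can be named at B3LYP-D3(BJ)/def2-SVP in 233 pairs: at ωB97M-V/def2-TZVP the same member is lower in 198, the other in 1, and the call is too close in 34; this pair was itself counted for the class.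

For one more pair from the class, the difference at B3LYP-D3(BJ)/def2-SVP is kept as the estimate at ωB97M-V/def2-TZVP, with 1.2 kcal/mol either way covering eight cases out of ten; the ranking is kept in 198 of 233 ranked pairs; a difference changes by 0.6 kcal/mol in the median, a reaction energy on its own shifts by 3.7 kcal/mol: at least twice as much; agreement between the two settings is counted; the accuracy of either level is a separate matter.

Carried over unchanged, this pair's difference would be off by 1.8 kcal/mol, outside the 1.2 kcal/mol allowed; the ranking is the same both times: the hydroxymethyl member lies lower at B3LYP-D3(BJ)/def2-SVP and at ωB97M-V/def2-TZVP.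

How often such an estimate holds was counted on some computed cases of the class; for further cases it may hold less often.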